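In `C[C:2](C)(C)[N@@H+:3](C)[O-:7]` the nitrogen N3 carries four different substituents: the quaternary carbon C2 of a tert-butyl group, a methyl group, a hydrogen atom and the oxygen O7. With these four substituents, N3 is drawn as a stereocentre. N3 bears a formal positive charge and O7, bonded to N3 alone, a formal negative charge, and the molecule as a whole is neutral. C2 carries three methyl groups besides N3. The reaction as drawn is `C[C:2](C)(C)[N@@H+:3](C)[O-:7]>>C[C:2](C)(C)[O:7][NH:3]C`. A carbon-oxygen bond forms and a carbon-nitrogen bond breaks: this step and the other members of its class, steps that start from one molecule, taken from a public data set and computed anew, share this pattern of bonds. The sorting looks at the changing bonds and at which of them share an atom, at nothing beyond in the molecule; the members hold up to 10 non-hydrogen atoms. C2 is the atom shared by the two changing bonds: C2-O7 forms and C2-N3 breaks. The tert-butyl group therefore passes from the positively charged nitrogen to the negatively charged oxygen, and reactant and product are isomers. In the product `C[NH:3][O:7][C:2](C)(C)C` the new link is the carbon-oxygen bond: C2 now bears O7 and its three methyl groups, O7 bears C2 and N3 and is uncharged, and N3, also uncharged, bears O7, the methyl group and its hydrogen atom. Barriers from the minimum at the reactant end of the path, in electronic energy, in the gas phase, on geometries optimised at B3LYP-D3(BJ)/def2-SVP. 59.4 kcal/mol at B3LYP-D3(BJ)/def2-SVP, 61.5 kcal/mol at ωB97M-V/def2-TZVP: this step's barrier moves by +2.1 kcal/mol between the two. In its class, 145 steps computed alike, the same change comes to +0.6 kcal/mol in the median and to between -2.4 kcal/mol and +2.8 kcal/mol in eight of ten: this step lies inside that span. A median move of +0.6 kcal/mol is less than the scatter around it: the allowance counts for more than the median; for a next step computed alike expect the barrier at ωB97M-V/def2-TZVP within 3.0 kcal/mol of its barrier at B3LYP-D3(BJ)/def2-SVP plus the class's median: in the class itself that held for eight of ten or more of the steps. If nothing is added, this step's barrier at B3LYP-D3(BJ)/def2-SVP is 2.1 kcal/mol off the one at ωB97M-V/def2-TZVP; the class's median added gives a sum of 60.0 kcal/mol, 1.5 kcal/mol away: within the allowance. The 145 steps counted include this step.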